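How high is the climb for this step, `C[N:3]1[CH2:9][CH:6]=[C:4](C(=O)C(F)(F)F)[CH2:1]1>>C[n:3]1[cH:9][cH:6][c:4](C(=O)C(F)(F)F)[cH:1]1.[H][H]`, and what does its transition state look like?

On seeing these structures the forecaster thought that H9 and H1 would leave C9 and C1 in one concerted move, with no intermediate. As drawn, from left to right, this step is a loss of dihydrogen from a five-membered ring (a 1,4-elimination across the ring). Let us read the drawing slowly. The ring has five atoms: N3 bearing a methyl group, C9 and C1 on either side of it, then C6 and C4, with the trifluoroacetyl group on C4. H9 sits on C9 and H1 on C1. H9-C9 and C1-H1 break, and H9-H1 forms.

Now follow the forecast to its guesses. The forecaster reasoned that two strong carbon-hydrogen bonds would have to stretch a long way before the new bond gained strength. The forecaster thought the nitrogen lone pair would donate into the developing ring system, and it thought the trifluoroacetyl group would pull electron density out of the C6-C4 double bond. It reasoned that these two effects would roughly cancel, and it expected the barrier to be set by the stretching. The forecaster pictured each breaking bond as much elongated at the transition state, and it pictured the forming H9-H1 contact as already interacting strongly. The forecaster expected the step to be close to thermoneutral, and it concluded that the transition state should lie near the middle of the path.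

Let us turn to the calculation, and take one thing at a time. The path has a single stage. Barriers are counted from the reactant at its lowest located minimum; unless something else is named they are given in electronic energy, in the gas phase, at B3LYP-D3(BJ)/def2-TZVP//B3LYP-D3(BJ)/def2-SVP. For this step the calculation gives a barrier in electronic energy above the reactant at its lowest located minimum at B3LYP-D3(BJ)/def2-TZVP//B3LYP-D3(BJ)/def2-SVP in the gas phase that comes to 45.4 kcal/mol. The blind forecast of 46.0 kcal/mol for the barrier in electronic energy above the reactant at its lowest located minimum at B3LYP-D3(BJ)/def2-TZVP//B3LYP-D3(BJ)/def2-SVP in the gas phase came out 0.6 kcal/mol too high, which counts as a hit. Between the two sides of the equation stands a reaction energy of -0.8 kcal/mol in electronic energy between the separate, relaxed molecules of the two sides at B3LYP-D3(BJ)/def2-TZVP//B3LYP-D3(BJ)/def2-SVP in the gas phase.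

Next, the geometry. In the new bond the path ends with H9-H1 measuring 0.76 Å at the product end of the path, and the transition state has H9-H1 measuring 1.12 Å at the transition state. The forecast of 1.05 Å for H9-H1 came out 0.07 Å too short, which counts as a hit. Among the breaking bonds, the reactant end has C1-H1 measuring 1.12 Å at the reactant end of the path, and the transition state has C1-H1 measuring 1.46 Å at the transition state. The forecast of 1.50 Å for C1-H1 came out 0.04 Å too long, which counts as a hit. The other breaking bond shows H9-C9 measuring 1.12 Å at the reactant end of the path and then H9-C9 measuring 1.52 Å at the transition state. The motion across the barrier comes as a single imaginary frequency of 1666i cm-1. Of the stretching of the three forming and breaking bonds in the imaginary mode, H9-H1 makes up 59%.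

Now we can ask how far each bond has come. By bond order is meant the Wiberg bond order in the IAO basis, by charge the IAO charge, at B3LYP-D3(BJ)/def2-SVP. The transition state carries H9-H1 with a bond order of 0.38 at the transition state, H9-C9 with a bond order of 0.46 and C1-H1 with a bond order of 0.50. Inside the ring there stand C9-C6 with a bond order of 1.23 and C6-C4 with a bond order of 1.55. On the far side of the ring we meet C4-C1 with a bond order of 1.15 and C1-N3 with a bond order of 1.14. Measured against the whole change, H9-H1 stands at 38% of its change in bond order. Likewise, H9-C9 stands at 50% of its change in bond order. For the third bond, C1-H1 stands at 45% of its change in bond order. H9-C9 and C1-H1 are about equally far along at the transition state. On average the three forming and breaking bonds stand at 44% of their change in bond order at the transition state. The blind forecast that the transition state would be central holds: this is a central transition state. For steps of this kind ωB97M-V/def2-TZVP puts the reaction energy about 3 kcal/mol higher than B3LYP-D3(BJ)/def2-TZVP does, which would make it about +2 kcal/mol for this step. Whether the step is uphill or downhill therefore depends on the level.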